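`COc1ccc([C:6](=O)[O:9]/[CH:3]=[CH:1]\[CH:4]=[N:2]\C)cc1>>COc1ccc([C:6](=O)[N:2](C)/[CH:4]=[CH:1]\[CH:3]=[O:9])cc1`

`C/[N:2]=[CH:4]/[CH:1]=[CH:3]\[O:9][C:6](=O)c1ccc([N+](=O)[O-])cc1>>C[N:2](/[CH:4]=[CH:1]\[CH:3]=[O:9])[C:6](=O)c1ccc([N+](=O)[O-])cc1`

As drawn, from left to right, either reaction is a 1,5-shift of an acyl group from oxygen to nitrogen.

The single change between the two structures is one group on the benzene ring attached to C6: a methoxy group in the 4-methoxyphenyl member, a nitro group in the 4-nitrophenyl member. All the other atoms are the same in both. Each reactant is an ester of a substituted benzoic acid. C6 is the carbonyl carbon, and its single-bonded oxygen, O9, leads into an open chain: O9 is bonded to C3, C3 is double-bonded to C1, C1 is joined to C4, and C4 is double-bonded to N2, an imine nitrogen that carries a methyl group. In both reactions the N2-C6 bond forms and the O9-C6 bond breaks, so the acyl group passes from O9 to N2 along the chain. In the same step, N2-C4 drops to a single bond, C4-C1 rises to a double bond, C1-C3 drops to a single bond, and C3-O9 rises to a double bond. The changed group sits on the ring carbon opposite the one that bears C6. That ring carbon lies four bonds from C6, so the group stands neither on a reacting atom nor next to one. Each product is an amide: N2 carries the acyl group, its methyl group and C4, while C3 and O9 end the chain as an aldehyde.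

Both members' barriers are counted from the reactant at its lowest located minimum; which barrier is the lower is said only for gaps over 1.0 kcal/mol; one set of geometries, from B3LYP-D3(BJ)/def2-SVP, serves both kinds of energy, and the harmonic frequencies come from there too; every barrier below is computed at B3LYP-D3(BJ)/def2-SVP in the gas phase; the free energies are for 298.15 K, each molecule taken as an ideal gas at 1 atm.

In electronic energy the barrier is 13.1 kcal/mol for the 4-methoxyphenyl member and 11.0 kcal/mol for the 4-nitrophenyl member: the two lie 2.1 kcal/mol apart, and the 4-nitrophenyl member has the lower barrier.

The 4-methoxyphenyl member's barrier stands at 14.2 kcal/mol and the 4-nitrophenyl member's at 13.1 kcal/mol in free energy, a gap of 1.1 kcal/mol with the 4-nitrophenyl member as the lower.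

The change from electronic energy to free energy moves the 4-methoxyphenyl member's barrier by +1.1 kcal/mol and the 4-nitrophenyl member's by +2.1 kcal/mol: the gap (the 4-nitrophenyl member's barrier less the 4-methoxyphenyl member's) goes from -2.1 kcal/mol to -1.1 kcal/mol and so moves by 1.0 kcal/mol.

With 171 pairs of 150 reactions of this class counted, the median size of a barrier's move is 2.2 kcal/mol, that of a gap's move 0.4 kcal/mol; 1.0 kcal/mol or less is the move of eight gaps in ten; 103 of the pairs have a gap that is called in electronic energy: in free energy the order is kept in 92 of these, turned round in none and too close to call in 11; this pair is among those counted.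

Where a further pair of the class comes in, the gap in electronic energy carries over to free energy as it is, within 1.0 kcal/mol in eight cases of ten; the barriers themselves move at least twice as far: 2.2 kcal/mol in the median against 0.4 kcal/mol; how true the harmonic treatment is lies outside these numbers.

For this pair the gap's move is 1.0 kcal/mol: within the 1.0 kcal/mol that covers eight cases of ten; and the order stands: the lower barrier is the 4-nitrophenyl member's in electronic energy and in free energy.

How often such an estimate holds was counted on some computed cases of the class; for further cases it may hold less often.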